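`FC(F)(F)/[CH:6]=[CH:9]/[CH:7]=[CH2:5].O=C1C=C(Cl)C(=O)[CH:8]=[CH:3]1`

What sits on the atoms that react, before any energy is asked for? Start with the quinone, `O=C1[CH:3]=[CH:8]C(=O)C(Cl)=C1`, the molecule common to all four members. Its reacting carbons are C3 and C8, joined by a ring double bond; each bears one hydrogen and each is bonded to a carbonyl carbon. The chlorine stands on the other ring double bond, and its carbon is attached to the carbonyl carbon next to C8. Facing the quinone is a diene with the chain C5, C7, C9, C6. C5 is a bare methylene end, and C6 carries the one group that varies.

The whole change, written out for the trifluoromethyl member, is `FC(F)(F)/[CH:6]=[CH:9]/[CH:7]=[CH2:5].O=C1C=C(Cl)C(=O)[CH:8]=[CH:3]1>>O=C1C=C(Cl)C(=O)[C@H:8]2[CH2:5][CH:7]=[CH:9][C@@H:6](C(F)(F)F)[C@@H:3]12`. In every member C5-C8 and C6-C3 are the two new bonds, and the reacting atoms make a ring of six atoms. C8-C3 drops to a single bond, C5-C7 drops to a single bond, C9-C6 drops to a single bond, and C7-C9 rises to a double bond.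

What differs, then? The group on C6: the trifluoromethyl group in `[CH2:5]=[CH:7]/[CH:9]=[CH:6]/C(F)(F)F`, bromine in `[CH2:5]=[CH:7]/[CH:9]=[CH:6]/Br`, fluorine in `[CH2:5]=[CH:7]/[CH:9]=[CH:6]/F` and the methyl group in `[CH2:5]=[CH:7]/[CH:9]=[CH:6]/C`. The trifluoromethyl and the methyl member attach C6 to a carbon; the bromo and the fluoro member attach it to a halogen. In all four, C6 is itself a reacting atom, one end of the new bond to C3.

What can the structures alone say about the barriers? One would expect the quinone, with its two carbonyl groups and its chlorine, to be the electron-poor side, and the diene should supply the electrons. The forecaster reasoned that whatever raised the density on the diene would lower the barrier, and that whatever drained it would raise the barrier. The forecaster judged that the methyl group would give the most nucleophilic diene and the lowest barrier. It reasoned that the bromo group would pull modestly through its bonds, and that its soft lone pairs would leave the diene nearly as reactive as the methyl case. The forecaster argued that the fluoro group would pull harder, mistakenly taking its lone pairs to be too low to donate (fluorine on a double bond is in fact a π donor), and that its barrier should stand above the bromo one. The forecaster expected that the trifluoromethyl group would purely withdraw, and that it would give the highest barrier of the four.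

How high are the barriers, then? Energies are given in electronic energy at ωB97M-V/def2-TZVP//B3LYP-D3(BJ)/def2-SVP in the gas phase, unless something else is named, and a barrier is counted from the separated molecules. On the four barriers, the blind forecast that the barriers would rise in the order the methyl member, the bromo member, the fluoro member and the trifluoromethyl member holds as far as the calculation tells them apart: in rising order of the barrier in electronic energy above the separated molecules at ωB97M-V/def2-TZVP//B3LYP-D3(BJ)/def2-SVP in the gas phase: the methyl member, 10.8 kcal/mol; the fluoro member, 13.5 kcal/mol, and the bromo member, 13.8 kcal/mol, about the same; the trifluoromethyl member, 15.6 kcal/mol. How wide is the whole spread? The calculation gives a range of 4.8 kcal/mol between the lowest and the highest value of the barrier in electronic energy above the separated molecules at ωB97M-V/def2-TZVP//B3LYP-D3(BJ)/def2-SVP in the gas phase in the series. Does that spread hang on the functional? The geometry calculations on their own come to a range of 3.9 kcal/mol between the lowest and the highest value of the barrier in electronic energy above the separated molecules at B3LYP-D3(BJ)/def2-SVP in the gas phase in the series.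

Which other quantity moves from member to member along with the barrier? A sceptic tests one at a time, and the reaction energies come up for testing now. In rising order of the reaction energy in electronic energy between the separate, relaxed molecules of the two sides at ωB97M-V/def2-TZVP//B3LYP-D3(BJ)/def2-SVP in the gas phase: the fluoro member, -45.7 kcal/mol, and the bromo member, -44.7 kcal/mol, about the same; the trifluoromethyl member, -42.4 kcal/mol, and the methyl member, -42.3 kcal/mol, about the same. Does the reaction energy go along with the barrier here? Among the four members, in two of the four pairs that differ in both, the lower barrier in electronic energy above the separated molecules at ωB97M-V/def2-TZVP//B3LYP-D3(BJ)/def2-SVP in the gas phase goes with the lower reaction energy between the separate, relaxed molecules of the two sides, in the other two with the higher: the two do not go one way together; in one further pair the barrier differs though the reaction energy does not. Next come the distances at the transition state, starting with C5-C8 at the methylene end. In rising order of the length of C5-C8 at the transition state: the methyl member, 2.09 Å, and the bromo member, 2.12 Å, about the same; the fluoro member, 2.18 Å, and the trifluoromethyl member, 2.21 Å, about the same. Does this distance go along with the barrier? Among the four members, in every pair that differs in both, the lower barrier in electronic energy above the separated molecules at ωB97M-V/def2-TZVP//B3LYP-D3(BJ)/def2-SVP in the gas phase goes with the shorter C5-C8 distance at the transition state; in two further pairs the barrier differs though that distance does not. The other new bond is C6-C3, at the carbon that carries the varied group. In rising order of the length of C6-C3 at the transition state: the trifluoromethyl member, 2.26 Å, and the fluoro member, 2.28 Å, about the same; the bromo member, 2.33 Å, and the methyl member, 2.34 Å, about the same. And does this distance go along with the barrier? Among the four members, in every pair that differs in both, the lower barrier in electronic energy above the separated molecules at ωB97M-V/def2-TZVP//B3LYP-D3(BJ)/def2-SVP in the gas phase goes with the longer C6-C3 distance at the transition state; in two further pairs the barrier differs though that distance does not.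

How far has each new bond come at the transition state? Bond orders are Wiberg bond orders in the IAO basis, at B3LYP-D3(BJ)/def2-SVP. The transition state is early in all four members. Take the trifluoromethyl member: C5-C8 stands at 36% of its change in bond order at the transition state of the trifluoromethyl member, and C6-C3 stands at 35% of its change in bond order. At the transition state of the trifluoromethyl member, C5-C8 and C6-C3 are about equally far along. In the bromo member, C5-C8 stands at 41% of its change in bond order at the transition state of the bromo member, and C6-C3 stands at 31% of its change in bond order. In the fluoro member, C5-C8 stands at 37% of its change in bond order at the transition state of the fluoro member, and C6-C3 stands at 31% of its change in bond order. In the methyl member, C5-C8 stands at 43% of its change in bond order at the transition state of the methyl member, and C6-C3 stands at 31% of its change in bond order.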